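`C[CH:9]([NH2:5])[N:7](C(N)=O)[NH2:6]`

Three bonds carry this step as drawn. N6-H6 breaks, N5-H6 forms, and C9-N5 breaks. The starting molecule is `C[CH:9]([NH2:5])[N:7](C(N)=O)[NH2:6]`. In it C9 bears a methyl group and the amino nitrogen N5, and C9 is bonded to N7. N7 in turn holds the carbamoyl group and the terminal nitrogen N6, which has H6 among its hydrogens. When H6 passes from N6 to N5 and N5 leaves C9, ammonia, `[NH3:5]`, departs. What remains is `[H]/[N:6]=[N+:7](\C(N)=O)[CH-:9]C`, drawn with a double bond between N6 and N7, a positive formal charge on N7 and a negative formal charge on C9.

At the saddle point the reacting atoms H6, N5, C9, N7 and N6 form a ring of five atoms. The saddle point and the minima on both sides of it were optimised at B3LYP-D3(BJ)/def2-SVP in the gas phase; every other level treated below is a single point on those geometries.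

Two questions are open for this case. How high is the climb to this saddle point? How does the number move when the level is exchanged while the geometries are kept? A convention is needed at this point: unless something else is named, an energy here is an electronic energy at B3LYP-D3(BJ)/def2-SVP in the gas phase, and a barrier is counted from the minimum at the reactant end of the path.

The shifts are taken up ahead of the barriers themselves. The dispersion term is the nearest variation on the level of the geometries, and at B3LYP-D3(BJ)/def2-SVP, in electronic energy, the D3(BJ) dispersion term moves the barrier, counted from the minimum at the reactant end of the path, by 0.1 kcal/mol, which counts as about the same. Next in the sequence of levels, in electronic energy in the gas phase, the change from B3LYP-D3(BJ)/def2-SVP to M06-2X/def2-TZVP//B3LYP-D3(BJ)/def2-SVP raises the barrier, counted from the minimum at the reactant end of the path, by 3.8 kcal/mol. For the remaining level, in electronic energy in the gas phase, the change from B3LYP-D3(BJ)/def2-SVP to ωB97M-V/def2-TZVP//B3LYP-D3(BJ)/def2-SVP raises the barrier, counted from the minimum at the reactant end of the path, by 4.2 kcal/mol.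

These statements concern this one saddle point and these levels only, and they carry no judgement as to which of the levels stands closest to the truth.

The reaction energies follow in the same sequence. At the level of the geometries the calculation gives a reaction energy in electronic energy between the minima at the two ends of the path at B3LYP-D3(BJ)/def2-SVP in the gas phase that comes to 37.9 kcal/mol. With the dispersion term left out it gives a reaction energy in electronic energy between the minima at the two ends of the path at B3LYP/def2-SVP//B3LYP-D3(BJ)/def2-SVP in the gas phase that comes to 37.5 kcal/mol. The third level yields a reaction energy in electronic energy between the minima at the two ends of the path at M06-2X/def2-TZVP//B3LYP-D3(BJ)/def2-SVP in the gas phase that comes to 40.8 kcal/mol. The fourth yields a reaction energy in electronic energy between the minima at the two ends of the path at ωB97M-V/def2-TZVP//B3LYP-D3(BJ)/def2-SVP in the gas phase that comes to 41.4 kcal/mol.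

As for the barriers themselves, according to the calculation, with the saddle point and the minima on both sides kept as optimised at B3LYP-D3(BJ)/def2-SVP, the barrier in electronic energy above the minimum at the reactant end of the path in the gas phase comes to 56.6 kcal/mol at B3LYP-D3(BJ)/def2-SVP, 56.8 kcal/mol at B3LYP/def2-SVP, 60.4 kcal/mol at M06-2X/def2-TZVP and 60.8 kcal/mol at ωB97M-V/def2-TZVP.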